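Student: Here is the reaction, `c1cc(ccc1F)/[C:9](C)=[NH+:3]\c1c(N)nc(n(c1)[C@H]1[C@@H]([C@H](O)[C@H](O1)CO)O)=O.c1[cH:5][c:6](C)[nH:7]c1.P([O-])(=O)(Oc1ccccc1)Oc1ccccc1>>O1[C@@H]([C@H]([C@H]([C@@H]1n1c(nc(c(c1)[NH:3][C@:9](c1ccc(cc1)F)([C@H:5]1C=C[NH+:7]=[C:6]1C)C)N)=O)O)O)CO.c1ccc(OP(Oc2ccccc2)(=O)[O-])cc1`: what happens at the reacting atoms, and what is the barrier?

Tutor: Begin with the drawing. C9 carries a methyl group and a fluorophenyl ring, and it is double-bonded to N3. N3 bears a hydrogen and the positive charge, and it is joined to a ring that carries an amino group, a carbonyl group and the sugar. In the pyrrole ring, C5 bears a hydrogen and stands next to C6. C6 carries the methyl group and is bonded to N7, which bears a hydrogen. The diphenyl phosphate appears on both sides as drawn.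

In kind, the step is an addition of an indole or pyrrole to an iminium ion, with a phosphate beside both.

One bond forms, C9-C5. In the drawn product, C9-N3 becomes a single bond, C5-C6 falls to a single bond, and C6-N7 becomes double. The positive charge stands on N7 there.

How far apart are C9 and C5 at the saddle point? The optimised structures show C9-C5 measuring 1.99 Å at the saddle and a C9-C5 distance of 1.62 Å at the product end.

How far has each bond changed at the transition state? For this question, GFN2-xTB yielded the bond orders, of Wiberg's kind. Around the new bond, the calculation shows a C9-C5 bond order of 0.47 in the transition state and a C9-N3 bond order of 1.25. Inside the pyrrole ring, the same structure has a C5-C6 bond order of 1.20 and a C6-N7 bond order of 1.44.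

Now to the energies: barriers count from the starting minimum, in gas-phase free energy (298 K, 1 atm, low modes after Grimme), unless noted; in that minimum the molecules form one complex.

A neural network potential named OrbMol v2 gave both energies and geometries.

What is the barrier? This step has a 28.5 kcal/mol barrier. The path was traced from a single starting conformer.

And what about the product side? The step carries a 24.6 kcal/mol reaction energy, between the minima at either end, with the products still together as an ion pair. The potential approximates ωB97M-V with def2-TZVPD. A fit to DFT on similar steps raised the energy of the saddle point by four tenths of a kcal/mol.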